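`CC(=O)[CH:6]=[N+:1]=[N-:3].C[C:2]#[C:5]c1ccco1`

Let us start with what the drawing gives us. On the diazo side, C6 carries an acetyl group and one hydrogen, and it is bonded to N1, which in turn is bonded to the terminal N3. On the alkyne side, C2 carries a methyl group and C5 carries a furan ring. The step we have on the board is `CC(=O)[CH:6]=[N+:1]=[N-:3].C[C:2]#[C:5]c1ccco1>>CC(=O)[C@H:6]1[N:1]=[N:3][C:5](c2ccco2)=[C:2]1C`. As drawn, from left to right, this step is a 1,3-dipolar cycloaddition of a diazo compound to an alkyne.

Reading the two sides against each other, we see two bonds form, C6-C2 and N3-C5, while C6-N1 drops to a single bond and C2-C5 drops from a triple to a double bond. The product holds a five-membered ring of C6, N1, N3, C5 and C2, with the furan ring still on C5 and the methyl group still on C2.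

Now to the calculation. At the saddle point the reacting atoms form a ring of five atoms, and the carbonyl group on C6 is s-trans, with its oxygen on the side of its bond to C6 away from the double bond C6-N1. The saddle point and the minima on both sides are optimised at B3LYP-D3(BJ)/def2-SVP, and every other level we meet today is a single point on those structures. How high is the barrier, and how far does that number differ from level to level? What reaction energy stands beside each barrier?

The setting, unless another is named: electronic energy, B3LYP-D3(BJ)/def2-SVP, the gas phase, with a barrier measured from the separated molecules.

We begin with the level of the optimisation, where the calculation gives a 15.6 kcal/mol barrier above the separated molecules, in electronic energy at B3LYP-D3(BJ)/def2-SVP in the gas phase. Across the whole step we have a reaction energy of -48.1 kcal/mol between the separate, relaxed molecules of the two sides, in electronic energy at B3LYP-D3(BJ)/def2-SVP in the gas phase.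

Now we keep the basis set and take away the dispersion term. That single point yields a 23.8 kcal/mol barrier above the separated molecules, in electronic energy at B3LYP/def2-SVP//B3LYP-D3(BJ)/def2-SVP in the gas phase. The step as a whole comes to a reaction energy of -40.0 kcal/mol between the separate, relaxed molecules of the two sides, in electronic energy at B3LYP/def2-SVP//B3LYP-D3(BJ)/def2-SVP in the gas phase. At B3LYP-D3(BJ)/def2-SVP, in electronic energy, the D3(BJ) dispersion term lowers the barrier, counted from the separated molecules, by 8.2 kcal/mol.

Three levels remain, and all three share one basis set, a different one from the basis set so far.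

Which barrier comes from M06-2X/def2-TZVP? We arrive at a 21.6 kcal/mol barrier above the separated molecules, in electronic energy at M06-2X/def2-TZVP//B3LYP-D3(BJ)/def2-SVP in the gas phase. Beside that barrier stands a reaction energy of -44.7 kcal/mol between the separate, relaxed molecules of the two sides, in electronic energy at M06-2X/def2-TZVP//B3LYP-D3(BJ)/def2-SVP in the gas phase. From B3LYP-D3(BJ)/def2-SVP to M06-2X/def2-TZVP//B3LYP-D3(BJ)/def2-SVP the barrier, counted from the separated molecules, rises by 6.0 kcal/mol; both barriers are in electronic energy in the gas phase.

And PBE0-D3(BJ)/def2-TZVP? Here we have a 17.7 kcal/mol barrier above the separated molecules, in electronic energy at PBE0-D3(BJ)/def2-TZVP//B3LYP-D3(BJ)/def2-SVP in the gas phase. For the whole step we write down a reaction energy of -51.5 kcal/mol between the separate, relaxed molecules of the two sides, in electronic energy at PBE0-D3(BJ)/def2-TZVP//B3LYP-D3(BJ)/def2-SVP in the gas phase. From B3LYP-D3(BJ)/def2-SVP to PBE0-D3(BJ)/def2-TZVP//B3LYP-D3(BJ)/def2-SVP the barrier, counted from the separated molecules, rises by 2.1 kcal/mol; both barriers are in electronic energy in the gas phase.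

That leaves ωB97X-D/def2-TZVP, where we find a 22.4 kcal/mol barrier above the separated molecules, in electronic energy at ωB97X-D/def2-TZVP//B3LYP-D3(BJ)/def2-SVP in the gas phase. Over the whole step the board gets a reaction energy of -47.8 kcal/mol between the separate, relaxed molecules of the two sides, in electronic energy at ωB97X-D/def2-TZVP//B3LYP-D3(BJ)/def2-SVP in the gas phase. From B3LYP-D3(BJ)/def2-SVP to ωB97X-D/def2-TZVP//B3LYP-D3(BJ)/def2-SVP the barrier, counted from the separated molecules, rises by 6.8 kcal/mol; both barriers are in electronic energy in the gas phase.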